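Let us put the reaction on the board and read what is drawn: `FC(F)(F)[C:2]([CH:9]=[CH2:3])=[CH2:4].O=C[C:8](F)=[CH2:5]>>O=C[C@@:8]1(F)[CH2:4][C:2](C(F)(F)F)=[CH:9][CH2:3][CH2:5]1`. On the left stands the diene `[CH2:3]=[CH:9][C:2](=[CH2:4])C(F)(F)F`, with its carbons in the chain C3, C9, C2, C4. The trifluoromethyl group sits on C2, an inner carbon of that chain; C9 is the other inner carbon, and C3 and C4 are methylene ends. Its partner is the dienophile `[CH2:5]=[C:8](F)C=O`, where C8 carries both a fluorine and a formyl group and C5 is a methylene end. Two bonds form, C3-C5 and C4-C8, and a ring of six atoms closes. C9-C2 rises to a double bond, while C3-C9, C2-C4 and C5-C8 each drop to a single bond.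

The step drawn here, read from left to right, is a Diels-Alder reaction.

The transition state we follow is endo, with the formyl group s-cis to the C5-C8 double bond.

The forecaster reasoned that the trifluoromethyl group would lower the electron density of the diene. It reasoned that the formyl group would activate the dienophile. It also thought that the fluorine on C8 would slightly counteract that activation. Two electron-poor partners should match poorly in their frontier orbitals, and the barrier should pay for that mismatch. On the reaction energy, the forecaster reasoned that trading two pi bonds for two sigma bonds would release energy. It expected the quaternary carbon at C8 and the trifluoromethyl group on the ring double bond to moderate that release.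

Now we fix what we mean when we say barrier: the setting, unless another is named: electronic energy, ωB97M-V/def2-TZVP//B3LYP-D3(BJ)/def2-SVP, the gas phase, with a barrier measured from the separated molecules. The saddle point stands at a 16.5 kcal/mol barrier at ωB97M-V/def2-TZVP//B3LYP-D3(BJ)/def2-SVP in the gas phase, in electronic energy, above the separated molecules. The blind forecast of 26.0 kcal/mol for the barrier in electronic energy above the separated molecules at ωB97M-V/def2-TZVP//B3LYP-D3(BJ)/def2-SVP in the gas phase was 9.5 kcal/mol too high.

Let us walk through the kinds of energy. Zero-point energy gives us an 18.0 kcal/mol barrier at ωB97M-V/def2-TZVP//B3LYP-D3(BJ)/def2-SVP in the gas phase, in electronic energy with zero-point energy, above the separated molecules. Enthalpy gives a 17.4 kcal/mol barrier at ωB97M-V/def2-TZVP//B3LYP-D3(BJ)/def2-SVP in the gas phase, in enthalpy, above the separated molecules. Free energy comes next, with a 30.8 kcal/mol barrier at ωB97M-V/def2-TZVP//B3LYP-D3(BJ)/def2-SVP in the gas phase, in free energy (harmonic, 1 atm), above the separated molecules.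

The treatment of low modes after Grimme places each vibration's entropy between that of a harmonic oscillator and that of a free rotor, closer to the rotor the softer the vibration, while zero-point energy and enthalpy stay harmonic. That treatment yields a 31.8 kcal/mol barrier at ωB97M-V/def2-TZVP//B3LYP-D3(BJ)/def2-SVP in the gas phase, in free energy (low modes after Grimme, 1 atm), above the separated molecules. With the other standard state we write a 28.9 kcal/mol barrier at ωB97M-V/def2-TZVP//B3LYP-D3(BJ)/def2-SVP in the gas phase, in free energy (harmonic, 1 M), above the separated molecules, and beside it a 29.9 kcal/mol barrier at ωB97M-V/def2-TZVP//B3LYP-D3(BJ)/def2-SVP in the gas phase, in free energy (low modes after Grimme, 1 M), above the separated molecules.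

Now we move the zero of the count. The same saddle point stands at a 19.5 kcal/mol barrier at ωB97M-V/def2-TZVP//B3LYP-D3(BJ)/def2-SVP in the gas phase, in electronic energy, above the complex of the two partners. Its free-energy counterpart is a 23.5 kcal/mol barrier at ωB97M-V/def2-TZVP//B3LYP-D3(BJ)/def2-SVP in the gas phase, in free energy (harmonic, 1 atm), above the complex of the two partners. With the low modes treated as before, we have a 22.4 kcal/mol barrier at ωB97M-V/def2-TZVP//B3LYP-D3(BJ)/def2-SVP in the gas phase, in free energy (low modes after Grimme, 1 atm), above the complex of the two partners. How far apart do the two zeros lie? Counted from the complex of the two partners the barrier in electronic energy at B3LYP-D3(BJ)/def2-SVP in the gas phase is 4.3 kcal/mol higher than counted from the separated molecules. One caution: in a basis of this size each partner borrows the other's basis functions once the two are close, which lowers the complex and the transition state by a few kcal/mol against the separated molecules (basis-set superposition).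

Where does the step lead? The path shows a -41.6 kcal/mol reaction energy at B3LYP-D3(BJ)/def2-SVP in the gas phase, in electronic energy, between the minima at the two ends of the path. It also shows a -44.6 kcal/mol reaction energy at ωB97M-V/def2-TZVP//B3LYP-D3(BJ)/def2-SVP in the gas phase, in electronic energy, between the minima at the two ends of the path. We add a -52.4 kcal/mol reaction energy at ωB97M-V/def2-TZVP//B3LYP-D3(BJ)/def2-SVP in the gas phase, in electronic energy, between the separate, relaxed molecules of the two sides. The blind forecast of -33.0 kcal/mol for the reaction energy in electronic energy between the separate, relaxed molecules of the two sides at ωB97M-V/def2-TZVP//B3LYP-D3(BJ)/def2-SVP in the gas phase was 19.4 kcal/mol too high.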